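`C[C:9](C)=[N+:4](C1CC1)[BH3-:7]`

Two methyl groups sit on C9 and a cyclopropyl ring sits on N4 in the step drawn as `C[C:9](C)=[N+:4](C1CC1)[BH3-:7]>>C[CH:9](C)[N:4](C1CC1)[BH2:7]`. As drawn, from left to right, this step is a hydride shift from boron to carbon in the Lewis adduct of a borane and an imine. The step starts from the Lewis adduct of the borane and the imine, and the B-N bond stays; the saddle point and the path are computed here for that adduct alone, in the gas phase. The reactant, `[BH3-:7][N+:4](=[C:9](C)C)C1CC1`, is one molecule with two formal charges, a positive one on N4 and a negative one on B7, and its net charge is zero. In this structure C9 is the carbon end of the double bond C9-N4, and B7 bears three hydrogens, H7 among them. The product, `[BH2:7][N:4]([CH:9](C)C)C1CC1`, is also one molecule, and it is drawn with no formal charges at all. The new bond is H7-C9, which joins the hydrogen from boron to the carbon that bears the two methyl groups. B7-H7 is lost, which leaves B7 with two hydrogens on the product side. C9-N4 drops to a single bond. In the product C9 has four single bonds, and the two methyl groups on it make up an isopropyl group with the former H7.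
The level is B3LYP-D3(BJ)/def2-SVP in the gas phase, for geometries and harmonic frequencies too; in this class one molecule becomes another; both reaction energies are differences between the reactant and the product, each at its lowest located minimum, product side less reactant side. This step has an electronic reaction energy of -24.1 kcal/mol; with zero-point energy it stands at -21.2 kcal/mol: a correction of +2.9 kcal/mol. Zero-point energy is what vibrations hold even at absolute zero; no molecule is gained or lost here, so the correction reflects stiffer or softer vibrations, not more or fewer of them. Over 14,077 computed steps of every class in which one molecule becomes another (up to 26 non-hydrogen atoms), 0.0 kcal/mol is the median correction, and from -0.9 kcal/mol to +1.8 kcal/mol lie four in five; a step of an unknown class can go by its electronic reaction energy alone, give or take 1.8 kcal/mol. Within the class, over 90 counted steps, the correction has its median at +1.8 kcal/mol; +1.1 kcal/mol to +2.8 kcal/mol holds four of five; the step told here stands over that range. The class's rule gives a further step's reaction energy with zero-point energy as its electronic reaction energy plus 1.8 kcal/mol, give or take 1.0 kcal/mol, that range's farthest reach from its median; a margin here is on the correction alone, not on the reaction energy's own accuracy. Here the rule by the count of molecules leaves -24.1 kcal/mol as it stands, and the calculation gives -21.2 kcal/mol: a gap of 2.9 kcal/mol, outside that rule's margin of 1.8 kcal/mol. The class's rule on this step: -24.1 kcal/mol plus 1.8 kcal/mol gives -22.3 kcal/mol, 1.1 kcal/mol from the computed -21.2 kcal/mol, outside the class's margin of 1.0 kcal/mol; here the class's rule comes nearer.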